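Let us start with what the forecaster had in front of it: the drawn structures, the bonds that change and the method, and no number from the calculation. We put the same drawing on the board: `O=c1o[cH:6][cH:8][c:3](C(F)(F)F)[cH:1]1.CO[C:7]#[CH:2]>>CO[C:7]1=[CH:2][C@@H:6]2OC(=O)[C@H:1]1[C:3](C(F)(F)F)=[CH:8]2`. As drawn, from left to right, this step is a Diels-Alder reaction of a 2-pyrone with an alkyne. Partner A is `O=c1[cH:1][c:3](C(F)(F)F)[cH:8][cH:6]o1`, which bears C1, C3, C6 and C8, and partner B is `[CH:2]#[C:7]OC`, which bears C2 and C7.

Partner A is a six-membered ring with one ring oxygen. The ring carbonyl carbon stands between that oxygen and C1, C6 is bound to the ring oxygen, and the trifluoromethyl group sits on C3. Partner B has a methoxy group on C7 and a hydrogen on C2, with a triple bond between the two carbons. As drawn, C1-C7 and C6-C2 form, C3-C8 rises to a double bond, and C1-C3 and C8-C6 drop to single bonds. The triple bond between C7 and C2 appears as a double bond in the product.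

The forecaster reasoned that partner A should be an electron-poor diene across C6 and C1, since its ring carbonyl and the trifluoromethyl group should pull density out of the ring. The methoxy group on C7 should push density onto C2 through the triple bond, and that should make C2 the nucleophilic end. C2 should then reach for C6, the end that the forecaster thought most electrophilic. The forecaster thought that C1 and C7 were the less reactive ends of their partners, so C1-C7 should stay long at the transition state. C6-C2 should meanwhile be short there. Bringing two molecules together should cost entropy, and a stiff alkyne should pay in distortion. The donor-acceptor match should lower the electronic part. From that balance the forecaster inferred a figure for the barrier. The forecaster pictured a transition state in a central position, with partial bonding at both ends.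

Now we open the calculation and take the geometry, one bond at a time. The search for the transition state ends at a saddle point with a single imaginary frequency of 503i cm-1. The path runs in one stage. Watching the atoms in that motion, we see that of the stretching of the two forming bonds in the imaginary mode, C1-C7 makes up 47%, and of the stretching of the two forming bonds in the imaginary mode, C6-C2 makes up 53%. We put a ruler on the optimised structure and read C1-C7 at 2.29 Å at the transition state. The forecast of 2.55 Å for C1-C7 came out 0.26 Å too long. Across the ring, the same structure has C6-C2 at 2.23 Å. The forecast of 2.05 Å for C6-C2 came out 0.18 Å too short. For scale we keep the far end of the path in view, with C1-C7 at 1.52 Å at the product end of the path and C6-C2 at 1.52 Å.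

How far have these bonds come? The bond orders are of Wiberg's kind, in the IAO basis and the charges are IAO charges, at B3LYP-D3(BJ)/def2-SVP. At the saddle point we write a bond order of 0.27 for C1-C7 at the transition state and a bond order of 0.32 for C6-C2 on the board. Inside the ring of partner A we find a bond order of 1.40 for C3-C8, a bond order of 1.40 for C1-C3 and a bond order of 1.38 for C8-C6. Between the two alkyne carbons the calculation has a bond order of 2.36 for C7-C2. C1-C7 has made 28% of its change in bond order, and C6-C2 has made 32% of its change in bond order. The two forming bonds have made 30% of their change in bond order on average, and C6-C2 and C1-C7 are about equally far along at the transition state. The blind forecast that the transition state would be central does not hold: the transition state is early.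

Next is the question of cost, and before any height goes on the board we fix the convention: what follows is free energy (low modes after Grimme, 1 atm) at ωB97M-V/def2-TZVP on geometries from B3LYP-D3(BJ)/def2-SVP in the gas phase wherever nothing else is named, with each barrier counted from the separated molecules. The frontier orbitals come up now: the gap from the HOMO of partner B to the LUMO of partner A at B3LYP-D3(BJ)/def2-SVP, 4.1 eV, is smaller than the gap from the HOMO of partner A to the LUMO of partner B at B3LYP-D3(BJ)/def2-SVP, 8.6 eV. On the electronic side, the 18.2 kcal/mol of electronic energy to distort partner A, the 13.4 kcal/mol of electronic energy to distort partner B and the electronic interaction energy of -14.8 kcal/mol between them add up to the barrier of 16.8 kcal/mol in electronic energy above the separated molecules at B3LYP-D3(BJ)/def2-SVP in the gas phase. The step as a whole carries a -33.2 kcal/mol reaction energy in free energy (low modes after Grimme, 1 atm) between the separate, relaxed molecules of the two sides at ωB97M-V/def2-TZVP//B3LYP-D3(BJ)/def2-SVP in the gas phase. Now for the barrier itself, method by method: on the geometries optimised at B3LYP-D3(BJ)/def2-SVP, the saddle point's and those of the minima on both sides, the barrier in free energy (low modes after Grimme, 1 atm) above the separated molecules in the gas phase comes to 30.5 kcal/mol at B3LYP-D3(BJ)/def2-SVP, 29.7 kcal/mol at B3LYP-D3(BJ)/6-31G(d), 33.3 kcal/mol at M06-2X/6-311+G(d,p), 32.2 kcal/mol at M06-2X/6-31G(d) and 34.5 kcal/mol at ωB97M-V/def2-TZVP. The blind forecast of 27.0 kcal/mol for the barrier in free energy (low modes after Grimme, 1 atm) above the separated molecules at ωB97M-V/def2-TZVP//B3LYP-D3(BJ)/def2-SVP in the gas phase came out 7.5 kcal/mol too low.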